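`N[C:3](O)=[O:2].C[CH:1](C)C`

C1-C3 forms, H1-O2 forms and C1-H1 breaks in this step, and the reaction as drawn is `N[C:3](O)=[O:2].C[CH:1](C)C>>C[C:1](C)(C)[C:3](N)(O)[OH:2]`. Steps of two public data sets, computed anew, with the same pattern of forming, breaking and order-changing bonds between the same elements make up its class.

The first molecule, `N[C:3](=[O:2])O`, is carbamic acid. Its C3 is a carbonyl carbon, double-bonded to O2, and it also carries an amino group and a hydroxyl group. The second molecule, `C[CH:1](C)C`, is isobutane, a saturated hydrocarbon with no functional group to offer. Its central carbon, C1, bears three methyl groups and one hydrogen, H1. Neither molecule carries a formal charge as drawn, and the drawing shows no acid, base or catalyst beside them. Two molecules go in and one comes out, so the step is an addition: a carbon-hydrogen bond of the alkane is added across a carbonyl group.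

Read atom by atom, C1-H1 breaks. H1 goes to O2, where H1-O2 forms, and C1 goes to C3, where C1-C3 forms. C3-O2 drops to a single bond. The nitrogen and the second oxygen on C3 take part in none of these changes, and the three methyl groups on C1 stay as drawn. At the saddle point the reacting atoms C1, C3, O2 and H1 form a ring of four atoms.

The product, `C[C:1](C)(C)[C:3](N)(O)[OH:2]`, has a new carbon-carbon bond and a new hydroxyl group built from O2 and the former H1. C1 now bears three methyl groups and C3, and C3 bears C1, the amino group and two hydroxyl groups.

Gas phase, electronic energies, barriers from the separated molecules; the geometries come from B3LYP-D3(BJ)/def2-SVP. This step's barrier reads 83.4 kcal/mol at M06-2X/def2-TZVP and 84.0 kcal/mol at ωB97M-V/def2-TZVP, a move by +0.6 kcal/mol. In its class, 89 steps computed alike, the same change comes to +0.6 kcal/mol in the median and to between -0.9 kcal/mol and +1.2 kcal/mol in eight of ten: this step lies inside that span. What to allow for on a next step of this class computed alike: 1.5 kcal/mol around the barrier at M06-2X/def2-TZVP with the class's median added, as in eight of ten or more of these steps. For this step too the sum came within the allowance: 84.0 kcal/mol, 0.0 kcal/mol from its barrier at ωB97M-V/def2-TZVP; taken as it is, the barrier at M06-2X/def2-TZVP misses that at ωB97M-V/def2-TZVP by 0.6 kcal/mol; this step is itself among the 89 steps counted.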